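Start with the bonds that have to be made and broken, and read their atom labels off the reaction as drawn: `CN(C)C(=O)C[CH2:5][c:4]1[n:9][o:1][c:2](=O)[o:8]1>>CN(C)C(=O)C[CH2:5][N:9]=[C:4]=[O:8].O=[C:2]=[O:1]`.

The step drawn here, read from left to right, is a loss of carbon dioxide from a dioxazolone to an isocyanate (the Lossen type).

Take the left side to begin with. What is the molecule? It is `CN(C)C(=O)C[CH2:5][c:4]1[n:9][o:1][c:2](=O)[o:8]1`, and its five-membered ring runs C4, N9, O1, C2, O8 and closes back onto C4. C2 stands between the two ring oxygens, O1 and O8, and it bears a carbonyl oxygen outside the ring, an oxygen with no label. N9 stands between C4 and O1 and bears nothing outside the ring. C4 stands between N9 and O8, and it is the one ring atom that bears the side chain.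

What sits on that chain? It starts at C5, a methylene carbon with two hydrogens. Next to C5 comes a second methylene, and that one bears the carbonyl carbon of a dimethylamide group. As drawn, none of the bonds of that group or of the second methylene changes in this step.

Now the right side. What do you find there? Two molecules, `CN(C)C(=O)C[CH2:5][N:9]=[C:4]=[O:8]` and `O=[C:2]=[O:1]`. In the isocyanate, C5 sits on N9, and N9, C4 and O8 stand in a row joined by double bonds. The carbon dioxide is C2 with O1 on one side and the unlabelled oxygen on the other.

How do you get from the left side to the right? Count the bonds: three break and one forms. C5-C4 breaks, and the side chain lets go of the carbon that bore it. C5-N9 forms, and the same methylene carbon ends up on the ring nitrogen next door. N9-O1 breaks, and C2-O8 breaks as well. With those two bonds gone the ring is open, and it has come apart into the two molecules on the right.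

What happens to the atoms left behind? C4 keeps N9 and O8 as its two neighbours, and C4-O8 rises to a double bond. C2 keeps O1 and its unlabelled oxygen, and O1-C2 rises to a double bond.

At B3LYP-D3(BJ)/def2-SVP in the gas phase: electronic energies, counted from the minimum at the reactant end of the path; a bond's progress is the share made of its change in Wiberg bond order between the path's two ends. The barrier comes to 38.6 kcal/mol, the reaction energy to -44.7 kcal/mol. At the saddle point C5-N9 measures 2.20 Å (bond order 0.15), C5-C4 measures 1.56 Å (bond order 0.82), N9-O1 measures 1.94 Å (bond order 0.34) and C2-O8 measures 2.20 Å (bond order 0.17). On the mean the four forming and breaking bonds have come 46% of their way at the saddle point; the 65 steps of its class computed alike show a median of 45%, eight of ten between 44% and 46%: this step lies at the upper edge of that span. Up to a reaction energy of -46.0 kcal/mol, their median, these steps make up the more downhill half, with saddle points at a median of 45%; the other half at 46%: in this class the two halves do not part clearly; this step is of the less downhill half. Over 87 classes computed alike the classes' saddle points lie at a median of 27% in the most downhill third of the classes, by their median reaction energies (-107.9 kcal/mol to -31.5 kcal/mol), of 39% in the middle third and of 51% in the third at the uphill end (-9.5 kcal/mol to +39.7 kcal/mol); this step's class, at -46.0 kcal/mol, stands in the first third; for related steps textbooks know this direction, the more downhill the earlier the saddle point, as the Hammond postulate.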